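Read off the structures as drawn, an ester group sits directly on one reacting carbon, and each of the two reacting atoms of its partner carries a methyl group: `COC(=O)[CH:2]=[N+:3]=[N-:4].C/[CH:6]=[N:8]/C>>COC(=O)[C@@H:2]1[N:3]=[N:4][N:8](C)[C@H:6]1C`. The step drawn here, read from left to right, is a 1,3-dipolar cycloaddition of a diazo compound to an imine.

The diazo partner, `COC(=O)[CH:2]=[N+:3]=[N-:4]`, is a methyl ester whose carbonyl carbon is attached to C2. C2 carries one hydrogen and is doubly bonded to N3, and N3 is doubly bonded to the terminal N4. As drawn, N3 bears a formal positive charge and N4 a formal negative charge, so the three atoms C2, N3 and N4 form an open chain with a charge pair on its two nitrogen atoms. The imine, `C/[CH:6]=[N:8]/C`, is a small open-chain molecule. C6 carries one hydrogen and a methyl group, N8 carries a methyl group, and C6 and N8 are joined by a double bond. The two methyl groups stand trans across that double bond as drawn.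

Two bonds form in this step. C2-C6 forms between the two carbon atoms, and N4-N8 forms between the terminal nitrogen of the diazo unit and the imine nitrogen. C2-N3 drops to a single bond, and C6-N8 drops to a single bond. The product, `COC(=O)[C@@H:2]1[N:3]=[N:4][N:8](C)[C@H:6]1C`, is a ring of five atoms, C2, N3, N4, N8 and C6, uncharged as drawn, with a double bond between N3 and N4. C2 now bears the ester group and one hydrogen, C6 bears its methyl group and one hydrogen, N8 keeps its methyl group, and C2 and C6 are stereocentres.

On geometries from B3LYP-D3(BJ)/def2-SVP throughout: electronic energies in the gas phase, with barriers from the separated molecules. Between B3LYP-D3(BJ)/def2-SVP and ωB97M-V/def2-TZVP this step's barrier moves by +3.5 kcal/mol: from 20.4 kcal/mol to 23.9 kcal/mol. For that change the class's median is +3.2 kcal/mol over 54 steps computed alike; eight of ten lie between +2.0 kcal/mol and +4.2 kcal/mol; this step lies inside that span. The barrier at B3LYP-D3(BJ)/def2-SVP with the class's median added came within 1.2 kcal/mol of the barrier at ωB97M-V/def2-TZVP in eight of ten or more of these steps: allow for as much on a next step of the class. This step's own sum, 23.6 kcal/mol, misses its barrier at ωB97M-V/def2-TZVP by 0.3 kcal/mol: within the allowance; taken as it is, the barrier at B3LYP-D3(BJ)/def2-SVP misses that at ωB97M-V/def2-TZVP by 3.5 kcal/mol; this step is itself among the 54 steps counted.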